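Notes to self: one saddle point, several barriers, and I keep mixing them up, so here it is from the drawing onward.

The step as drawn: `CC(=O)c1cc[c:7](-[c:4]2[n:8][o:3][c:9](=O)[o:6]2)o1>>CC(=O)c1cc[c:7]([N:8]=[C:4]=[O:6])o1.O=[C:9]=[O:3]`. The reacting ring has five atoms: C4, N8, O3, C9 and O6. C4 is bonded to N8 and O6 in the ring and carries the furan carbon C7 outside it. N8 is bonded to O3, and C9 lies between O3 and O6 and carries the carbonyl oxygen. The acetyl group stands on the other carbon next to the furan oxygen, and it carries none of the labels on the reacting atoms.

As drawn, from left to right, this step is a loss of carbon dioxide from a dioxazolone to an isocyanate (the Lossen type).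

Reading the two sides against each other: C7-N8 forms, while C7-C4, N8-O3 and C9-O6 break. C4-O6 and O3-C9 each rise to a double bond. So the ring opens, C7 ends up on nitrogen, and O3 and C9 leave as a separate molecule.

How high is the saddle point? Which number deserves the name "the barrier" once the kind of energy changes? And how much depends on where the count starts?

Energies are given in electronic energy at ωB97M-V/def2-TZVP//B3LYP-D3(BJ)/def2-SVP in the gas phase, unless something else is named, and a barrier is counted from the reactant at its lowest located minimum.

On that footing, the step has a barrier of 43.7 kcal/mol in electronic energy above the reactant at its lowest located minimum at ωB97M-V/def2-TZVP//B3LYP-D3(BJ)/def2-SVP in the gas phase.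

Now the kinds of energy, one at a time. With zero-point energy included, the step has a barrier of 40.7 kcal/mol in electronic energy with zero-point energy above the reactant at its lowest located minimum at ωB97M-V/def2-TZVP//B3LYP-D3(BJ)/def2-SVP in the gas phase. The correction comes from the frequencies: going from electronic energy to electronic energy with zero-point energy at B3LYP-D3(BJ)/def2-SVP in the gas phase lowers the barrier, counted from the reactant at its lowest located minimum, by 3.0 kcal/mol.

Enthalpy is next, and here the step has a barrier of 41.4 kcal/mol in enthalpy above the reactant at its lowest located minimum at ωB97M-V/def2-TZVP//B3LYP-D3(BJ)/def2-SVP in the gas phase. Again the correction on its own: going from electronic energy to enthalpy at B3LYP-D3(BJ)/def2-SVP in the gas phase lowers the barrier, counted from the reactant at its lowest located minimum, by 2.3 kcal/mol.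

The next quantity is the one that enters the rate constant of the step.

The harmonic treatment gives a barrier of 39.6 kcal/mol in free energy (harmonic, 1 atm) above the reactant at its lowest located minimum at ωB97M-V/def2-TZVP//B3LYP-D3(BJ)/def2-SVP in the gas phase. Treating the low modes separately gives a barrier of 39.9 kcal/mol in free energy (low modes after Grimme, 1 atm) above the reactant at its lowest located minimum at ωB97M-V/def2-TZVP//B3LYP-D3(BJ)/def2-SVP in the gas phase.

The standard state is the last switch. The harmonic route then carries a barrier of 39.6 kcal/mol in free energy (harmonic, 1 M) above the reactant at its lowest located minimum at ωB97M-V/def2-TZVP//B3LYP-D3(BJ)/def2-SVP in the gas phase. The route with the low modes carries a barrier of 39.9 kcal/mol in free energy (low modes after Grimme, 1 M) above the reactant at its lowest located minimum at ωB97M-V/def2-TZVP//B3LYP-D3(BJ)/def2-SVP in the gas phase.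

From where is all this counted? The reactant here is a single molecule, so there are two partners nowhere in this count. The minimum at the reactant end of the path is a starting point of its own. Counted from it, the step has a barrier of 43.2 kcal/mol in electronic energy above the minimum at the reactant end of the path at ωB97M-V/def2-TZVP//B3LYP-D3(BJ)/def2-SVP in the gas phase.

Where does the step lead?

The step has a -44.8 kcal/mol reaction energy in electronic energy between the minima at the two ends of the path at ωB97M-V/def2-TZVP//B3LYP-D3(BJ)/def2-SVP in the gas phase.

The step shows a -49.5 kcal/mol reaction energy in electronic energy between the minima at the two ends of the path at B3LYP-D3(BJ)/def2-SVP in the gas phase.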